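I start with what the forecaster had in hand. It saw the structures, the bonds that change, the level and the medium. It saw no number from any calculation. The reaction as drawn: `CC(C)O[C:4]1=[CH:2][N:5](C)[C:8](=[O:9])[C:6]1=O>>CC(C)O[C:4](/[CH:2]=[N:5]/C)=[C:6]=O.[C-:8]#[O+:9]`. The step drawn here, read from left to right, is a loss of carbon monoxide from a pyrrole-2,3-dione to an imidoylketene.

I fix the ring. It has five atoms: C4, C2, N5, C8 and C6. C4 carries the isopropoxy group and N5 carries a methyl group. C8 and C6 each carry a carbonyl oxygen, the one on C8 being O9. Two ring bonds break, N5-C8 and C8-C6. C8 leaves with O9 as carbon monoxide. Across the arrow, N5-C2 rises to a double bond, C6-C4 rises to a double bond, C8-O9 rises to a triple bond, and C4-C2 drops to a single bond.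

What would somebody make of this from the drawing alone? The forecaster judged the step to be thermally demanding. The forecaster reasoned that the ketene would be electron-poor and that the triple bond of carbon monoxide would pay back only at the end. It expected the alkoxy group and the lone pair on N5 to take something off the barrier by feeding electrons into the emerging ketene and imine. Then came the two breaking bonds. The forecaster argued that C8-C6 would be weak because both of its carbons would be electron-poor. It expected the lone pair on N5 to aid that cleavage. The forecaster reasoned that N5-C8 would have partial double-bond character and would resist stretching. It expected C8-C6 to be long at the saddle point and N5-C8 to be only modestly stretched from its amide value. The forecaster concluded that the saddle point would sit midway between reactant and product.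

Now I go to the calculation. The setting, unless another is named: electronic energy, B3LYP-D3(BJ)/def2-TZVP//B3LYP-D3(BJ)/def2-SVP, the gas phase, with a barrier measured from the reactant at its lowest located minimum. The path runs in one stage. The transition state has a single imaginary frequency of 160i cm-1.

How high is it? The computed path has a 42.2 kcal/mol barrier in electronic energy above the reactant at its lowest located minimum at B3LYP-D3(BJ)/def2-TZVP//B3LYP-D3(BJ)/def2-SVP in the gas phase. The blind forecast of 40.0 kcal/mol for the barrier in electronic energy above the reactant at its lowest located minimum at B3LYP-D3(BJ)/def2-TZVP//B3LYP-D3(BJ)/def2-SVP in the gas phase lies 2.2 kcal/mol under the calculated value. The two sides of the arrow stand apart by a 35.8 kcal/mol reaction energy in electronic energy between the separate, relaxed molecules of the two sides at B3LYP-D3(BJ)/def2-TZVP//B3LYP-D3(BJ)/def2-SVP in the gas phase.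

I take the geometry one bond at a time. The optimised reactant has an N5-C8 distance of 1.38 Å at the reactant end of the path, and the saddle point has an N5-C8 distance of 2.20 Å at the transition state. The forecast of 1.60 Å for N5-C8 is 0.60 Å shorter than the calculated value. Then the carbon-carbon bond to the departing unit. The reactant shows a C8-C6 distance of 1.57 Å at the reactant end of the path, and the saddle point shows a C8-C6 distance of 2.24 Å at the transition state. The forecast of 2.10 Å for C8-C6 is 0.14 Å shorter than the calculated value and counts as a hit.

Now the motion across the saddle. N5-C8 makes up 40% of the stretching of the two breaking bonds in the imaginary mode, while C8-C6 makes up 60% of the stretching of the two breaking bonds in the imaginary mode.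

I want a second measure beside the distances. By bond order is meant the Wiberg bond order in the IAO basis, by charge the IAO charge, at B3LYP-D3(BJ)/def2-SVP. The bond order of N5-C8 at the transition state, 0.25, and that of C8-C6, 0.25, are about the same. Around the remaining chain, the calculation has N5-C2 with a bond order of 1.75 at the transition state, C6-C4 with a bond order of 1.45 and C4-C2 with a bond order of 1.15. The departing unit shows C8-O9 with a bond order of 2.38.

One question remains: where does the saddle point sit on the path? N5-C8 has made 80% of its change in bond order, and C8-C6 has made 71% of its change in bond order. The two breaking bonds have made 76% of their change in bond order on average. The blind forecast that the transition state would be central does not hold: this is a late transition state.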